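`Cl[C:5]#[N+:8][N-:4]c1ccccc1.FC(F)C[C:2]#[CH:3]`

Chlorine sits on C5, and C5 is drawn with a triple bond to N8. N8 carries the formal positive charge and is bonded to N4, which carries the formal negative charge and the phenyl ring. The chain C5, N8, N4 has chlorine at one end and phenyl at the other. The other molecule is a terminal alkyne. C3 is its end carbon and bears hydrogen. C2 is its inner carbon and bears a methylene group, and that group leads on to a carbon with two fluorines. The step as drawn is `Cl[C:5]#[N+:8][N-:4]c1ccccc1.FC(F)C[C:2]#[CH:3]>>FC(F)C[c:2]1[c:5](Cl)[n:8][n:4](-c2ccccc2)[cH:3]1`. As drawn, from left to right, this step is a 1,3-dipolar cycloaddition of a nitrile imine to an alkyne.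

Reading across the arrow, C5 ends up bonded to C2 and N4 ends up bonded to C3, so C5-C2 forms and N4-C3 forms. The product as drawn holds a five-membered ring. Its members, going round, are C2, C3, N4, N8 and C5. Chlorine stays on C5, phenyl on N4, hydrogen on C3 and the methylene group on C2. No bond is drawn as breaking.

From here on the calculation speaks. Unless something else is named, an energy here is an electronic energy at B3LYP-D3(BJ)/def2-SVP in the gas phase, and a barrier is counted from the complex of the two partners. By bond order is meant the Wiberg bond order in the IAO basis, by charge the IAO charge. How far apart do C5 and C2 stand, and N4 and C3, near the start of the stretch in which the bonds change? 3% into the stretch of the path in which the bonds change, the electronic energy at B3LYP-D3(BJ)/def2-SVP in the gas phase stands at 7.3 kcal/mol above the complex of the two partners; C5-C2 is 2.62 Å long (bond order 0.08), N4-C3 is 2.66 Å long (0.07).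

Where does the transition state lie? The transition state comes at 22% of the stretch of the path in which the bonds change. What do C5-C2 and N4-C3 look like at that place? 22% into the stretch of the path in which the bonds change, the electronic energy at B3LYP-D3(BJ)/def2-SVP in the gas phase stands at 8.5 kcal/mol above the complex of the two partners; C5-C2 is 2.37 Å long (bond order 0.19), N4-C3 is 2.49 Å long (0.15).

How high does the transition state stand? Computed, the climb comes out as an 8.5 kcal/mol barrier in electronic energy above the complex of the two partners at B3LYP-D3(BJ)/def2-SVP in the gas phase, and beside it stands a 10.7 kcal/mol barrier in electronic energy above the complex of the two partners at ωB97M-V/def2-TZVP//B3LYP-D3(BJ)/def2-SVP in the gas phase.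

Is this transition state early or late? Early or late is judged here by the bond orders: on average the two forming bonds have come 14% of their way at the transition state (early under 40%, late over 60%), which makes it early; the place on the way, in per cent of the stretch, is a second measure.

The path runs in one stage. The atoms to look at once more are C5, C2, N4 and C3. How far have C5-C2 and N4-C3 come near the close of the stretch? 99% into the stretch of the path in which the bonds change, the electronic energy at B3LYP-D3(BJ)/def2-SVP in the gas phase stands at 77.2 kcal/mol below the complex of the two partners; C5-C2 is 1.47 Å long (bond order 1.21), N4-C3 is 1.46 Å long (1.17). The path goes on beyond the point at 99% of that stretch: the energy there is still 31.2 kcal/mol above the minimum at the product end of the path. The calculation gives a -108.4 kcal/mol reaction energy in electronic energy between the minima at the two ends of the path at B3LYP-D3(BJ)/def2-SVP in the gas phase.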